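`CC[n:3]1[n:9][c:6](C(OC)OC)[o:5][c:1]1=O`

An ethyl group sits on N3 and a dimethoxymethyl group on C6 in the reaction `CC[n:3]1[n:9][c:6](C(OC)OC)[o:5][c:1]1=O>>CC[N-:3][N+:9]#[C:6]C(OC)OC.O=[C:1]=[O:5]`. The ethyl group is attached through its methylene carbon. The central carbon of the dimethoxymethyl group is joined directly to C6 and carries one hydrogen and two methoxy groups. The reactant is a neutral five-membered ring of two nitrogens, two carbons and one oxygen. In it, N3 is bonded to N9, a double bond joins N9 to C6, C6 is bonded to O5, O5 to C1, and C1 closes the ring back to N3. C1 is a carbonyl carbon: besides its two ring bonds, it bears a doubly bonded oxygen outside the ring. The ring opens as C6-O5 and N3-C1 break, which gives two separate molecules. C1 departs with O5 and its carbonyl oxygen as carbon dioxide, in which C1-O5 rises to a double bond. The other product is an open chain, neutral overall: C6-N9 rises to a triple bond, N9 bears a positive formal charge and N3 a negative one. This reaction's class has a card (a summary in numbers, counted over reactions of one class), which rests on 34 reactions of our own computing; each is, as drawn, a loss of carbon dioxide from a 1,3,4-oxadiazol-2(3H)-one to a nitrile imine; all of them start from a 3-methyl-1,3,4-oxadiazol-2-one with a group at position 5, a 3-ethyl-1,3,4-oxadiazol-2-one with a carbon group at position 5, a 5-methyl or 5-phenyl-1,3,4-oxadiazol-2-one with a group on nitrogen 3, or a 5-methyl-3-phenyl-1,3,4-oxadiazol-2-one with a group in the meta position. Energies are electronic energies at ωB97M-V/def2-TZVP//B3LYP-D3(BJ)/def2-SVP in the gas phase; a barrier counts from the minimum at the reactant end of the path. From 57.0 kcal/mol to 61.1 kcal/mol run the middle eight tenths of the card's barriers; the median of all is 58.8 kcal/mol. Tried on its own members, each left out in turn, the median of the others misses the calculated barrier by 1.6 kcal/mol on the mean; 79% of these estimates lie within two kcal/mol. Estimated from the other members alone, this reaction's barrier is 58.8 kcal/mol. Calculated, this reaction's barrier is 61.6 kcal/mol. This reaction's barrier falls over the upper end of the span of eight of ten of the card's barriers. By 2.8 kcal/mol the estimate is too low: a miss larger than the card's mean error, 1.6 kcal/mol. At the saddle point, C6-O5: between 2.30 Å and 2.52 Å in eight of ten of the card's reactions, 2.47 Å by the card's estimate, 2.41 Å in the calculation; N3-C1: between 1.65 Å and 1.76 Å in eight of ten of the card's reactions, 1.67 Å by the card's estimate, 1.68 Å in the calculation.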